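Student: What does "the barrier" of this cycloaddition mean, when I keep meeting different values for it?

Start with the structures as drawn. The diene `Cl[C:3]1=[CH:4][CH:8]=[CH:9]C1` is a five-membered carbon ring; a chlorine sits on its terminus C3, while the other terminus, C9, carries a hydrogen, and a methylene group links the two. The alkene `NC(=O)[CH:7]=[CH2:6]` has a primary amide group on C7 and a bare methylene end at C6. In the product `NC(=O)[C@@H:7]1[C@:3]2(Cl)C[C@@H:9]([CH:8]=[CH:4]2)[CH2:6]1` C3-C7 is a new bond and C9-C6 is a new bond. C4-C8 rises to a double bond, and C3-C4, C8-C9 and C7-C6 each drop to a single bond. The reacting atoms form a ring of six at the transition state, which has the exo shape with the amide s-cis.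

From these structures one would expect an easy reaction. The forecaster reasoned that the carbonyl group next to C7 should ease the climb compared with a plain alkene. It reasoned that a diene locked in its ring would pay nothing to reach the reactive shape. The chlorine on C3 was thought to change the electronics weakly, and it was expected to add a small cost at the terminus that bonds to C7. For the reaction energy, the forecaster argued that trading two pi bonds for two sigma bonds should release a great deal, and that the chlorine at the new quaternary bridgehead would temper this slightly.

Now a convention is needed: unless something else is named, an energy here is an electronic energy at ωB97M-V/def2-TZVP on geometries from B3LYP-D3(BJ)/def2-SVP in the gas phase, and a barrier is counted from the separated molecules. For this saddle point the calculation gives a barrier of 12.8 kcal/mol in electronic energy above the separated molecules at ωB97M-V/def2-TZVP//B3LYP-D3(BJ)/def2-SVP in the gas phase. On that climb: the blind forecast of 15.5 kcal/mol for the barrier in electronic energy above the separated molecules at ωB97M-V/def2-TZVP//B3LYP-D3(BJ)/def2-SVP in the gas phase was 2.7 kcal/mol too high. The products lie at a reaction energy of -32.8 kcal/mol in electronic energy between the separate, relaxed molecules of the two sides at ωB97M-V/def2-TZVP//B3LYP-D3(BJ)/def2-SVP in the gas phase. The blind forecast of -36.0 kcal/mol for the reaction energy in electronic energy between the separate, relaxed molecules of the two sides at ωB97M-V/def2-TZVP//B3LYP-D3(BJ)/def2-SVP in the gas phase was 3.2 kcal/mol too low.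

The starting point of the count comes next. The two partners can form a complex, and from there the same saddle point shows a barrier of 18.5 kcal/mol in electronic energy above the complex of the two partners at ωB97M-V/def2-TZVP//B3LYP-D3(BJ)/def2-SVP in the gas phase.

Then the level of theory, on unchanged geometries: with the saddle point and the minima on both sides kept as optimised at B3LYP-D3(BJ)/def2-SVP, the barrier in electronic energy above the separated molecules in the gas phase comes to 5.9 kcal/mol at B3LYP-D3(BJ)/def2-SVP, 12.2 kcal/mol at M06-2X/def2-TZVP, 7.4 kcal/mol at PBE0-D3(BJ)/def2-TZVP, 15.1 kcal/mol at ωB97X-D/def2-TZVP and 12.8 kcal/mol at ωB97M-V/def2-TZVP. Against the geometry's own level, going from B3LYP-D3(BJ)/def2-SVP to PBE0-D3(BJ)/def2-TZVP//B3LYP-D3(BJ)/def2-SVP, in electronic energy in the gas phase, raises the barrier, counted from the separated molecules, by 1.5 kcal/mol. Likewise, going from B3LYP-D3(BJ)/def2-SVP to M06-2X/def2-TZVP//B3LYP-D3(BJ)/def2-SVP, in electronic energy in the gas phase, raises the barrier, counted from the separated molecules, by 6.3 kcal/mol. Finally, going from B3LYP-D3(BJ)/def2-SVP to ωB97X-D/def2-TZVP//B3LYP-D3(BJ)/def2-SVP, in electronic energy in the gas phase, raises the barrier, counted from the separated molecules, by 9.1 kcal/mol.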